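What could be seen before any number existed? The forecaster saw the drawn reactant `C[C@@H:4]([OH:6])[C@@H:5](N)[CH:8]=O`, the two products `C/C=C/N` and `O=CO`, and the list of bonds that change. It saw no length, no bond order and no energy. Everything beyond the drawings had to be argued.

The drawings themselves say this much. C4 bears a methyl group and the hydroxyl oxygen O6. Its neighbour C5 bears the amino group and the aldehyde carbon C8. In the products O6 sits on C8, so C8-O6 forms. C5-C8 breaks, and C4-O6 breaks as well. C4-C5 rises to a double bond. The hydroxyl hydrogen stays on O6 and the aldehyde hydrogen stays on C8. The reacting atoms C4, C5, C8 and O6 make a ring of four atoms at the transition state.

How high would such a passage lie? The forecaster reasoned that the breaking and forming orbitals in so small a ring could not all overlap well at once. It thought that charge would have to separate for the oxygen to move onto the aldehyde carbon as a nucleophile. The forecaster judged the hydroxyl oxygen a poor leaving group and the bond to the formyl carbon a strong one. The amino group and the methyl group were expected to help somewhat. A high barrier was therefore expected.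

Where along the way would the saddle point sit? The forecaster argued that both breaking bonds should be stretched before the new bond and the double bond are developed, so it expected a transition state midway. The carbon-carbon bond was expected to be the longer of the two breaking bonds. The forecaster reasoned that such bonds start out longer, and that heterolysis toward the amino-bearing carbon would run ahead.

Now the questions can be put one at a time. What has to be known about the geometry is where each breaking bond starts and where it stands at the saddle point. The optimised structures have C4-O6 measuring 1.41 Å at the reactant end of the path and C4-O6 measuring 1.99 Å at the transition state. On this bond, the forecast of 2.02 Å for C4-O6 came out 0.03 Å too long, which counts as a hit. The other breaking bond shows C5-C8 measuring 1.52 Å at the reactant end of the path and C5-C8 measuring 1.79 Å at the transition state. The forecast of 2.15 Å for C5-C8 came out 0.36 Å too long. The guess that the carbon-carbon bond would be the longer breaking bond did not hold. The forming bond completes the ring, with C8-O6 measuring 1.60 Å.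

Lengths alone do not say how far a bond has changed, and a second measure is needed. A word on terms: by bond order is meant the Wiberg bond order in the IAO basis, by charge the IAO charge, at B3LYP-D3(BJ)/def2-SVP. By that measure, C4-O6 has covered 65% of the way to its product bond order at the transition state, and C8-O6 has covered 58% of the way to its product bond order. For the remaining bond, C5-C8 has covered 39% of the way to its product bond order. The guess that cleavage of this bond would run ahead did not hold: it lags behind both of the others. Across the ring, the three forming and breaking bonds have made 54% of their change in bond order on average. As to where the saddle point lies, the blind forecast that the transition state would be central holds: the saddle point is central.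

What remains is the height, and a height needs a convention. Here barriers are counted from the minimum at the reactant end of the path; unless something else is named they are given in electronic energy, in the gas phase, at ωB97M-V/def2-TZVP//B3LYP-D3(BJ)/def2-SVP. The calculation finds a barrier in electronic energy above the minimum at the reactant end of the path at ωB97M-V/def2-TZVP//B3LYP-D3(BJ)/def2-SVP in the gas phase that comes to 57.7 kcal/mol. Against that figure, the blind forecast of 62.0 kcal/mol for the barrier in electronic energy above the minimum at the reactant end of the path at ωB97M-V/def2-TZVP//B3LYP-D3(BJ)/def2-SVP in the gas phase came out 4.3 kcal/mol too high.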